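`CC(=O)[N:9]=[S@:6](c1ccncc1)[CH2:2][C:4](C)=[CH2:1]`

Let me start with what is drawn. S6 carries three things: the pyridine ring through one of its ring carbons, the nitrogen N9, and the methylene carbon C2. N9 bears an acetyl group and is drawn double to S6. C2 is joined to C4. C4 carries a methyl group and is drawn double to the terminal methylene carbon C1. So the allyl unit is bound to sulfur through C2, and its other end is C1.

Here is the step: `CC(=O)[N:9]=[S@:6](c1ccncc1)[CH2:2][C:4](C)=[CH2:1]>>CC(=O)[N:9]([CH2:1][C:4](C)=[CH2:2])[S:6]c1ccncc1`

The step drawn here, read from left to right, is a [2,3] rearrangement of an allyl sulfilimine to an N-allyl sulfenamide.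

I read the changes off the two sides. C1-N9 forms. C2-S6 breaks. C4-C2 rises to a double bond. C1-C4 drops to a single bond. S6-N9 also drops to a single bond. On the right, N9 holds the acetyl group, C1 and S6, and S6 keeps the pyridine ring.

The saddle point and the minima on both sides were optimised at B3LYP-D3(BJ)/def2-SVP. Every other level here is a single point on those geometries. Two things stay open for me. How high is the saddle point above the reactant? How far does that number differ from level to level?

I fix the convention now: what follows is electronic energy at B3LYP-D3(BJ)/def2-SVP in the gas phase, with each barrier counted from the reactant at its lowest located minimum, wherever nothing else is named.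

I take the shifts one level at a time, starting from the geometry's own level. I begin with one functional and its two basis sets. From B3LYP-D3(BJ)/def2-SVP to M06-2X/6-31G(d)//B3LYP-D3(BJ)/def2-SVP the barrier, counted from the reactant at its lowest located minimum, rises by 6.1 kcal/mol; both barriers are in electronic energy in the gas phase. Same functional, other basis set. From B3LYP-D3(BJ)/def2-SVP to M06-2X/def2-TZVP//B3LYP-D3(BJ)/def2-SVP the barrier, counted from the reactant at its lowest located minimum, rises by 9.0 kcal/mol; both barriers are in electronic energy in the gas phase. Now a second functional, again with two basis sets. From B3LYP-D3(BJ)/def2-SVP to PBE0-D3(BJ)/def2-SVP//B3LYP-D3(BJ)/def2-SVP the barrier, counted from the reactant at its lowest located minimum, rises by 3.6 kcal/mol; both barriers are in electronic energy in the gas phase. I change the basis set once again. From B3LYP-D3(BJ)/def2-SVP to PBE0-D3(BJ)/def2-TZVP//B3LYP-D3(BJ)/def2-SVP the barrier, counted from the reactant at its lowest located minimum, rises by 6.9 kcal/mol; both barriers are in electronic energy in the gas phase. One level remains. From B3LYP-D3(BJ)/def2-SVP to ωB97X-D/6-311+G(d,p)//B3LYP-D3(BJ)/def2-SVP the barrier, counted from the reactant at its lowest located minimum, rises by 7.8 kcal/mol; both barriers are in electronic energy in the gas phase.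

Now the barriers themselves, in that same order of levels. On the geometries optimised at B3LYP-D3(BJ)/def2-SVP, the saddle point's and those of the minima on both sides, the barrier in electronic energy above the reactant at its lowest located minimum in the gas phase comes to 10.7 kcal/mol at B3LYP-D3(BJ)/def2-SVP, 16.8 kcal/mol at M06-2X/6-31G(d), 19.7 kcal/mol at M06-2X/def2-TZVP, 14.3 kcal/mol at PBE0-D3(BJ)/def2-SVP, 17.6 kcal/mol at PBE0-D3(BJ)/def2-TZVP and 18.5 kcal/mol at ωB97X-D/6-311+G(d,p).

That leaves the other end of the step. Where does the product stand against the reactant at each level? The calculation gives a reaction energy that comes to -31.8 kcal/mol between the reactant and the product, each at its lowest located minimum, in electronic energy at B3LYP-D3(BJ)/def2-SVP in the gas phase. The pair I took first gives a reaction energy that comes to -32.1 kcal/mol between the reactant and the product, each at its lowest located minimum, in electronic energy at M06-2X/6-31G(d)//B3LYP-D3(BJ)/def2-SVP in the gas phase and a reaction energy that comes to -27.2 kcal/mol between the reactant and the product, each at its lowest located minimum, in electronic energy at M06-2X/def2-TZVP//B3LYP-D3(BJ)/def2-SVP in the gas phase. The pair I took second gives a reaction energy that comes to -31.9 kcal/mol between the reactant and the product, each at its lowest located minimum, in electronic energy at PBE0-D3(BJ)/def2-SVP//B3LYP-D3(BJ)/def2-SVP in the gas phase and a reaction energy that comes to -23.6 kcal/mol between the reactant and the product, each at its lowest located minimum, in electronic energy at PBE0-D3(BJ)/def2-TZVP//B3LYP-D3(BJ)/def2-SVP in the gas phase. The level I took at the end gives a reaction energy that comes to -29.9 kcal/mol between the reactant and the product, each at its lowest located minimum, in electronic energy at ωB97X-D/6-311+G(d,p)//B3LYP-D3(BJ)/def2-SVP in the gas phase.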